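`[H]/N=[CH:6]\[C:5](C)(C)[CH2:3][NH:8]C`

I start with what is drawn. C6 is the imine carbon, double-bonded to a nitrogen that carries one hydrogen. C5 sits next to it and bears two methyl groups. C3 is a methylene next to C5. N8 sits on C3, and it carries one methyl group and one hydrogen. The reaction as drawn is `[H]/N=[CH:6]\[C:5](C)(C)[CH2:3][NH:8]C>>C[C:5](C)=[CH2:3].[H]/N=[CH:6]\[NH:8]C`. I read off the changes. N8-C6 forms. C5-C6 breaks. C3-N8 breaks. C5-C3 rises to a double bond. At the transition state the reacting atoms form a ring of four atoms.

What would the structures alone suggest? The forecaster reasoned that four-center steps through a single saddle would carry high barriers. It argued that poor orbital overlap in a four-membered array would push the barrier above the range of ordinary six-center rearrangements. The forecaster reasoned that the lone pair on N8 would attack the electrophilic C6. It expected the electrons of the imine to shift toward the imine nitrogen. The forecaster thought that C5-C6 would be the weakest link and would stretch in concert with the new bond. It expected the two methyl groups on C5 to stabilize positive charge there. The forecaster concluded that C3-N8 would break only then, with its electrons passing into C5-C3, though that flow is probably mistaken: once N8 has donated its lone pair, those electrons should stay with N8, and the new π bond should come from the C5-C6 pair. It expected C5-C6 to change before C3-N8. The forecaster pictured two stages on the path through one transition state. It reasoned that the saddle would sit past the midpoint of the path.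

I fix my terms now. The level is B3LYP-D3(BJ)/def2-SVP in the gas phase and the energies are given in electronic energy, unless something else is named; a barrier is counted from the minimum at the reactant end of the path. The bond orders are of Wiberg's kind, in the IAO basis and the charges are IAO charges.

I watch N8-C6, C5-C6 and C3-N8 on the climb. 48% into the stretch of the path in which the bonds change, the electronic energy at B3LYP-D3(BJ)/def2-SVP in the gas phase stands at 60.7 kcal/mol above the minimum at the reactant end of the path; N8-C6 is 1.59 Å long (bond order 0.72), C5-C6 is 1.90 Å long (0.62), C3-N8 is 1.67 Å long (0.82).

Where does the transition state lie? The transition state lies at 61% of the stretch of the path in which the bonds change. For the position of the saddle, the blind forecast that the transition state would be late does not hold: judged by how far the bond changes have come, the transition state is central.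

How high is the saddle? The calculation gives a barrier in electronic energy above the minimum at the reactant end of the path at B3LYP-D3(BJ)/def2-SVP in the gas phase that comes to 67.2 kcal/mol. Beside it stands a barrier in electronic energy above the minimum at the reactant end of the path at ωB97M-V/def2-TZVP//B3LYP-D3(BJ)/def2-SVP in the gas phase that comes to 72.0 kcal/mol. The blind forecast of 45.0 kcal/mol for the barrier in electronic energy above the minimum at the reactant end of the path at B3LYP-D3(BJ)/def2-SVP in the gas phase came out 22.2 kcal/mol too low.

Do the bonds change together or one after the other? Along the path N8-C6 changes before C5-C6, and along the path C3-N8 lags behind N8-C6. On the two breaking bonds, the blind forecast that C5-C6 would change before C3-N8 along the path has the numbers leaning in its favor: they put C5-C6 ahead, though not by enough on every measure for a firm call. The forecast that the path would run in two stages does not hold: the path runs in one stage.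

I look again at N8-C6, C5-C6 and C3-N8. 99% into the stretch of the path in which the bonds change, the electronic energy at B3LYP-D3(BJ)/def2-SVP in the gas phase stands at 31.3 kcal/mol above the minimum at the reactant end of the path; N8-C6 is 1.40 Å long (bond order 1.07), C5-C6 is 2.54 Å long (0.02), C3-N8 is 2.33 Å long (0.04). At 99% of that stretch the path is not yet at its end: the energy there lies 27.9 kcal/mol above the minimum at the product end of the path. I finish with a reaction energy in electronic energy between the minima at the two ends of the path at B3LYP-D3(BJ)/def2-SVP in the gas phase that comes to 3.4 kcal/mol.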